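Start at the reactant end of the path, with the open chain as it is drawn, and accept nothing beyond the drawing: `C[C:2]#[N+:1][N-:4][C:8](C(F)(F)F)=[CH2:9]>>C[C:2]1=[N:1][N:4]=[C:8](C(F)(F)F)[CH2:9]1`. On the left, C2 carries a methyl group and a triple bond to N1. N1 bears the positive charge and is joined to N4, which bears the negative charge. N4 is joined to C8, and C8 carries the trifluoromethyl group and a double bond to the methylene end, C9. On the right both formal charges are gone. The product is a five-membered ring. The new bond is C2-C9, the one bond drawn as forming; none is drawn as breaking. C2-N1 stands as a triple bond on the left and as a double bond on the right. N4-C8 is single on the left and double on the right, and C8-C9 is double on the left and single on the right.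

As drawn, from left to right, this step is a 1,5-electrocyclisation of an N-vinyl nitrile imine.

A drawing settles the atoms and leaves the energies open, and a sceptic fixes the terms of any number in advance. Unless something else is named, an energy here is an electronic energy at B3LYP-D3(BJ)/def2-SVP in the gas phase, and a barrier is counted from the minimum at the reactant end of the path. Likewise, by bond order is meant the Wiberg bond order in the IAO basis.

Take C2-C9 on the climb. How long is it, and where does the energy stand, at a point on the way to the transition state? At 24% of the stretch of the path in which the bonds change the electronic energy at B3LYP-D3(BJ)/def2-SVP in the gas phase is 19.6 kcal/mol above the minimum at the reactant end of the path, with C2-C9 at 2.45 Å (bond order 0.27).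

Where does the transition state lie? The transition state comes at 31% of the stretch of the path in which the bonds change.

How far has the bond change come there? Judged by how far the bond change has come at the transition state, 28% (under 40% early, over 60% late), the transition state is early; the per cent of the stretch says where it lies on the way, which is another measure.

How high is the climb? The calculation gives a 20.1 kcal/mol barrier in electronic energy above the minimum at the reactant end of the path at B3LYP-D3(BJ)/def2-SVP in the gas phase. Beside it stands a 17.1 kcal/mol barrier in electronic energy above the minimum at the reactant end of the path at ωB97M-V/def2-TZVP//B3LYP-D3(BJ)/def2-SVP in the gas phase.

The path has a single stage.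

And C2-C9 itself: at what point of the stretch is it half changed? C2-C9 is half changed at 48% of the stretch of the path in which the bonds change.

Look again at C2-C9, past the transition state. What do its length and the energy come to there? At 95% of the stretch of the path in which the bonds change the electronic energy at B3LYP-D3(BJ)/def2-SVP in the gas phase is 19.2 kcal/mol below the minimum at the reactant end of the path, with C2-C9 at 1.69 Å (bond order 0.94). At 95% of that stretch the path is not yet at its end: the energy there lies 16.8 kcal/mol above the minimum at the product end of the path. The whole step carries a reaction energy in electronic energy between the minima at the two ends of the path at B3LYP-D3(BJ)/def2-SVP in the gas phase that comes to -36.0 kcal/mol. On the same geometries the more reliable ωB97M-V/def2-TZVP gives this step a reaction energy of -46.6 kcal/mol.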